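`[Pd+:5]([c:3]1c(C)c(C(OCC)=O)c(s1)NC(C[C@@H]1S/C(=N\[H])NC1=O)=O)(<-[OH:6][B-:2]([c:1]1ccc(cc1)F)(O)O)<-[P:4](C(C)(C)C)(C(C)(C)C)C(C)(C)C`

Two aryl groups matter here: a fluorophenyl ring on boron B2 through C1, with the fluorine across the ring from C1, and a thiophene ring on palladium Pd5 through C3. Here is the step: `[Pd+:5]([c:3]1c(C)c(C(OCC)=O)c(s1)NC(C[C@@H]1S/C(=N\[H])NC1=O)=O)(<-[OH:6][B-:2]([c:1]1ccc(cc1)F)(O)O)<-[P:4](C(C)(C)C)(C(C)(C)C)C(C)(C)C>>[Pd:5](<-[OH:6][B:2](O)O)(<-[P:4](C(C)(C)C)(C(C)(C)C)C(C)(C)C)([c:1]1ccc(F)cc1)[c:3]1c(c(c(s1)NC(=O)C[C@@H]1S/C(NC1=O)=N\[H])C(=O)OCC)C`. The step is a transmetalation from boron to palladium. The thiophene also carries a methyl group, an ethyl ester and an amide nitrogen, and the amide runs through a methylene group to a ring holding sulfur, a lactam and an imine. The origin of both geometries and energies is a neural network potential, OrbMol v2. Reading the drawing at the metal, Pd5 holds C3, O6 and P4, while B2 holds C1, O6 and two hydroxyl groups, with O6 as the link between boron and palladium. Pd5 carries tri-tert-butylphosphine through P4. At the start C1 is bound to B2 and already reaches the fourth site on Pd5. C1 leaves B2 for Pd5. At the end of the drawing both aryl groups sit on Pd5, and O6 stays on both metal and boron.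

Some things stay open in the drawing. How far has C1 travelled at the transition state, and how much has it let go of B2? What stands opposite what around palladium? Does the shape at boron change along the way, and what happens to the O6 link?

Pd5-C1 passes from 2.35 Å through 2.14 Å at the saddle to 2.02 Å. Before the step C1-B2 is 1.65 Å, at the saddle point 1.98 Å. At the transition state C1 stands opposite P4, and O6 opposite C3. Before the step the sum of the three oxygen-boron-oxygen angles at B2 is 329°, at the saddle point 343°, after the step 360°. At the saddle point B2-O6 comes to 1.47 Å; it is 1.54 Å before the step and 1.40 Å after the step. At the saddle point the angle C1-Pd5-O6 comes to 78°; it is 69° before the step and 82° after the step. Pd5-P4 stands at 2.41 Å in the transition state, against 2.35 Å before the step and 2.50 Å after the step. The potential imitates ωB97M-V with def2-TZVPD. Now the energies. Gas-phase electronic energy is meant, measured from the first minimum. The path climbs to a saddle point 9.4 kcal/mol above the start. The path began from a single initial conformer. The step ends 4.6 kcal/mol below its start, which leaves a barrier of 14.0 kcal/mol for the way back. No further arrangement of the groups round palladium was computed.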